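Which groups sit at the reacting atoms in `CC[CH:8]=[N+:9]=[N-:1].C[C:4]#[C:7]C(F)F>>CC[C@H:8]1[N:9]=[N:1][C:7](C(F)F)=[C:4]1C`?

In the diazo compound `CC[CH:8]=[N+:9]=[N-:1]`, C8 bears an ethyl group and one hydrogen and is doubly bonded to N9, which carries the formal positive charge. N1, at the end of the chain, carries the formal negative charge. In the alkyne `C[C:4]#[C:7]C(F)F`, C4 bears a methyl group and C7 a difluoromethyl group, and a triple bond joins these two carbons.

As drawn, from left to right, this step is a 1,3-dipolar cycloaddition of a diazo compound to an alkyne.

Which atoms join which? Two bonds form. C8-C4 joins the ethyl-bearing carbon to the methyl-bearing alkyne carbon, and N1-C7 joins the terminal nitrogen to the carbon with the difluoromethyl group. C8-N9 drops to a single bond. C4-C7, triple as drawn, becomes a double bond.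

What is new in the product? `CC[C@H:8]1[N:9]=[N:1][C:7](C(F)F)=[C:4]1C` has a five-membered ring that holds both new bonds. In it C8 is a saturated ring carbon, drawn as a single stereocentre, C4 and C7 share the ring double bond, and N9 and N1 carry no formal charge.

On geometries from B3LYP-D3(BJ)/def2-SVP throughout: electronic energies in the gas phase, with barriers from the complex of the two partners.

This step's barrier reads 19.0 kcal/mol at M06-2X/def2-TZVP and 17.5 kcal/mol at ωB97M-V/def2-TZVP, a move by -1.5 kcal/mol. In its class the 54 steps computed alike have a median move of -1.5 kcal/mol; between -2.1 kcal/mol and -1.1 kcal/mol fall eight of ten moves: this step lies inside that span. The barrier at ωB97M-V/def2-TZVP of a next step computed alike is estimated by its barrier at M06-2X/def2-TZVP with the class's median added, give or take 0.6 kcal/mol: for eight of ten or more of the counted steps the allowance was enough. By themselves this step's two barriers differ by 1.5 kcal/mol; adding the median gives 17.5 kcal/mol and leaves 0.0 kcal/mol: within the allowance. This step belongs to the 54 steps counted.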